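`C[N-:5][N+:6]#[C:7]C(F)(F)F.C[C:8](CO)=[CH2:3]`

Read the groups off the drawing: a methyl group on N5, a trifluoromethyl group on C7, a methyl group and a hydroxymethyl group on C8, and two hydrogens on C3, in `C[N-:5][N+:6]#[C:7]C(F)(F)F.C[C:8](CO)=[CH2:3]>>C[N:5]1[N:6]=[C:7](C(F)(F)F)[CH2:3][C@:8]1(C)CO`. The step drawn here, read from left to right, is a 1,3-dipolar cycloaddition of a nitrile imine to an alkene.

What do you have on the left? One partner is a chain of three reacting atoms, N5, N6 and C7. N5 carries the formal negative charge and N6 the formal positive charge, and a triple bond joins N6 to C7. C7 bears no hydrogen, and its remaining neighbour is the carbon of the trifluoromethyl group. The other partner has its double bond between C3 and C8. C3 is a methylene end. C8 bears no hydrogen, and its two groups are the ones you have just read. The oxygen of the hydroxymethyl group takes no part in any bond that changes.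

Which bonds change? Two bonds form, C7-C3 and N5-C8. You can read the pairing straight from the labels: the carbon with the trifluoromethyl group meets the methylene end, and the nitrogen with the methyl group meets the carbon with two groups. C7-N6 drops to a double bond. C3-C8 drops to a single bond. At the saddle point the reacting atoms form a ring of five atoms.

And what is new in the product? A five-membered ring closed by those two new bonds, with no formal charges left. C7 now bears N6, C3 and the trifluoromethyl group, and C8 has become a stereocentre with N5, C3, the methyl group and the hydroxymethyl group around it.

Both barriers are electronic energies in the gas phase, counted from the complex of the two partners, on geometries from B3LYP-D3(BJ)/def2-SVP. The two molecules first bind to a complex that lies 4.8 kcal/mol below them at B3LYP/def2-SVP; from the separated molecules the saddle point stands at 9.6 kcal/mol: the barriers here count from the complex, where the climb starts. One caution: in a basis of this size each partner borrows the other's basis functions once the two are close, which lowers the complex and the transition state by a few kcal/mol against the separated molecules (basis-set superposition). From B3LYP/def2-SVP to B3LYP-D3(BJ)/def2-SVP this step's barrier goes from 14.4 kcal/mol to 9.7 kcal/mol: by -4.7 kcal/mol. Its class, 285 steps computed alike, has a median of -2.2 kcal/mol for that change, with eight of ten from -3.2 kcal/mol to -1.2 kcal/mol: this step lies under the lower end of that span. A next step of this class computed alike: its barrier at B3LYP/def2-SVP plus the class's median, give or take 1.0 kcal/mol, is what to expect at B3LYP-D3(BJ)/def2-SVP: it held in eight of ten or more of these steps. This step's own sum, 12.2 kcal/mol, misses its barrier at B3LYP-D3(BJ)/def2-SVP by 2.5 kcal/mol: more than the allowance; without the median added the miss is 4.7 kcal/mol; this step is itself among the 285 steps counted.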